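A: The forecaster's first thought on seeing `N/[CH:8]=[C:7](\O)[CH2:2][CH:3]=O>>N[CH:8]([CH:3]=O)[C:7](O)=[CH2:2]` was that the formyl carbon C3 would migrate from C2 to C8 across the three-carbon chain.

B: What do the drawn structures themselves give you?

A: C2-C3 breaks and C3-C8 forms, and no hydrogen moves from one atom to another. In the reactant the double bond joins C7 and C8, the amino group stands on C8, the hydroxyl group stands on C7, and the formyl group hangs on C2. Across the step C2-C7 rises to a double bond and C7-C8 drops to a single bond. In the product C8 carries both the amino group and the formyl group.

B: So what motion did the forecaster picture?

A: The forecaster pictured a four-center migration. The forecaster reasoned, mistakenly, that the amino group would make C8 a carbon nucleophile toward the carbonyl carbon C3; in an enamine the amino group makes the far carbon, here C7, nucleophilic. It reasoned that C2-C3 would loosen in the same motion and that C2 would become the new end of an enol stabilized by the hydroxyl group on C7.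

B: And what would that motion cost?

A: The forecaster thought the migrating carbon would have to bond to both ends at once with poor orbital alignment. Following its premise about C8, the forecaster expected the push of the amino group and the pull of the carbonyl group to lower that cost without removing it.

B: Where on the path did it place the saddle point?

A: The forecaster judged reactant and product to be closely balanced. It reasoned that the product would keep the enol and the aldehyde but would lose the conjugation of the amino group. The forecaster concluded that the transition state should lie near the middle of the path. It expected the two partial bonds to be comparable, with the breaking C2-C3 a little shorter than the forming C3-C8.

B: Now the calculation. How high is the climb?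

A: What follows is electronic energy at ωB97M-V/def2-TZVP on geometries from B3LYP-D3(BJ)/def2-SVP in the gas phase wherever nothing else is named, with each barrier counted from the minimum at the reactant end of the path. The calculation gives a barrier of 53.8 kcal/mol in electronic energy above the minimum at the reactant end of the path at ωB97M-V/def2-TZVP//B3LYP-D3(BJ)/def2-SVP in the gas phase. The blind forecast of 36.0 kcal/mol for the barrier in electronic energy above the minimum at the reactant end of the path at ωB97M-V/def2-TZVP//B3LYP-D3(BJ)/def2-SVP in the gas phase lies 17.8 kcal/mol under the calculated value.

B: How do the two ends of the step compare?

A: The step comes with a 4.1 kcal/mol reaction energy in electronic energy between the minima at the two ends of the path at ωB97M-V/def2-TZVP//B3LYP-D3(BJ)/def2-SVP in the gas phase. At this level the product lies further above the reactant than the forecast of a close balance suggested. The path has a single stage.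

B: What happens to the bond that goes?

A: The optimised structures have C2-C3 at 1.52 Å at the reactant end of the path and C2-C3 at 1.96 Å at the transition state. The forecast of 2.05 Å for C2-C3 is 0.09 Å longer than the calculated value and counts as a hit.

B: And the bond that forms?

A: The new bond comes in as C3-C8 at 1.96 Å. The forecast of 2.15 Å for C3-C8 is 0.19 Å longer than the calculated value. C3-C8 at the transition state, 1.96 Å, and C2-C3, 1.96 Å, are about the same. The finished bond has C3-C8 at 1.53 Å at the product end of the path.

B: What do the atoms and the bonds look like in electronic terms?

A: By bond order is meant the Wiberg bond order in the IAO basis, by charge the IAO charge, at B3LYP-D3(BJ)/def2-SVP. The departing end shows a charge of -0.30 e on C2 at the reactant end of the path and a charge of -0.39 e on C2 at the transition state. The migrating carbon shows a charge of 0.27 e on C3 at the reactant end of the path and a charge of 0.24 e on C3 at the transition state. The receiving end shows a charge of -0.17 e on C8 at the reactant end of the path and a charge of -0.18 e on C8 at the transition state. The two bonds to the migrating carbon appear as C3-C8 with a bond order of 0.50 and C2-C3 with a bond order of 0.51. The chain beneath it carries C2-C7 with a bond order of 1.23 and C7-C8 with a bond order of 1.16.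

B: How far has each of the two main bonds come?

A: C3-C8 stands at 52% of its change in bond order, and C2-C3 stands at 49% of its change in bond order. The two forming and breaking bonds have made 51% of their change in bond order on average. The pair has a synchronicity of 0.97 at the transition state. The blind forecast that the transition state would be central holds: this is a central transition state.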